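Which bonds have to be made here, and which broken? Look at the reaction as drawn: `O=[N+]([O-])c1cccc([C:6]#[N+:5][S-:2])c1.C[C:7]#[C:9]Br>>C[c:7]1[s:2][n:5][c:6](-c2cccc([N+](=O)[O-])c2)[c:9]1Br`. Two bonds form, C6-C9 and S2-C7. None breaks: every atom keeps the neighbours it starts with. C6-N5 and C9-C7 both stay in place, and each is a triple bond on the left and a bond of the ring on the right.

What do you have on the left? One molecule is a nitrile sulfide. C6 carries the aryl ring and is triply bonded to N5, N5 bears a formal plus charge, and S2 stands at the end of the chain with a formal minus charge and N5 as its one neighbour. The other molecule is a bromoalkyne: C7 carries the methyl group, C9 carries the bromine, and the triple bond joins the two.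

Which end meets which? Read the labels in the product. S2 is bonded to C7, the carbon with the methyl group, and C6 is bonded to C9, the carbon with the bromine. The chain of three atoms and the pair of alkyne carbons therefore close a ring of five atoms, an isothiazole, and you can walk round it as S2, N5, C6, C9, C7 and back to sulfur. As drawn, the formal charges on S2 and N5 are gone in the product, and sulfur now has two ring neighbours. The aryl ring, with its nitro group meta to C6, changes none of its bonds, and the methyl group and the bromine stay on their carbons.

How high is the barrier to all this? Energies are electronic, at B3LYP-D3(BJ)/def2-SVP; the barrier is counted from the complex of the two partners; each number in a solvent rests on single points at the gas-phase geometries and is set against the gas phase; 0.5 kcal/mol or less counts as about the same. For this step the calculation finds a barrier of 17.0 kcal/mol in the gas phase. Acetonitrile raises the barrier by 1.1 kcal/mol in the conductor-like model and raises it by 1.0 kcal/mol in SMD. Toluene raises the barrier by 0.5 kcal/mol in the conductor-like model and raises it by 0.4 kcal/mol in SMD: both count as about the same as in the gas phase. Of the two solvents in the conductor-like model, acetonitrile gives the higher barrier, by 0.6 kcal/mol. Charges are IAO charges. The labelled atoms are S2 and N5 and C6 of the nitrile sulfide chain and the alkyne carbons C7 and C9, and at them C6-C9 and S2-C7 form while C6-N5 and C9-C7 pass from triple bonds to bonds of the ring. The labelled atoms bear about as much charge, whatever its sign, at the transition state as at the reactant end of the path. In every 100 steps computed alike whose labelled atoms bear about as much charge, signs aside, at the transition state, acetonitrile in the conductor-like model lowers the barrier in 46, raises it in 18 and leaves it about the same in 36: this step belongs to the 18 with the higher barrier; in SMD acetonitrile raises this step's barrier.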